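The bonds to be made and broken are read off the labels of `CCC[C:2]([N-:5][N+:6]#[C:9]C)=[O:3]>>CCC[c:2]1[n:5][n:6][c:9](C)[o:3]1`. As drawn, from left to right, this step is a ring closure of an N-acyl nitrile imine to a 1,3,4-oxadiazole. C9-O3 is the one bond that forms, and no bond breaks in the drawing. The reactant is an open chain: C2 carries the carbonyl oxygen O3, a propyl chain and N5, and N5 is joined to N6, which is triple-bonded to C9. C9 bears a methyl group. N5 carries a formal negative charge and N6 a formal positive one; the product carries no formal charge. Written with localised bonds, the product has C2-O3 as a single bond, and N5-C2 rises to a double bond. C9-N6 is triple in the reactant and double in that form of the product. O3, C2, N5, N6 and C9 make up the five-membered ring of the product. Nothing was optimised in a solvent model: the gas-phase geometries are kept, and the energy in such a model is computed on them as they are; every barrier is taken from the reactant at its lowest located minimum; one level serves throughout, B3LYP-D3(BJ)/def2-SVP, and the energies are electronic. This step has a barrier of 7.2 kcal/mol in the gas phase and one of 8.2 kcal/mol in a conductor-like polarizable continuum model of acetonitrile: the change of medium shifts the barrier by +1.0 kcal/mol. In the class as counted, 134 steps, the shifts centre on a median of +1.5 kcal/mol, with eight of ten inside +0.6 kcal/mol to +1.9 kcal/mol; this step is one of the counted; it lies within that span. With a further step of the class in view, add 1.5 kcal/mol to its barrier in the gas phase to estimate the one in the conductor-like model of acetonitrile, in most cases within 0.9 kcal/mol, the span's greatest distance from the median; the margin is on the shift alone, not on how true the continuum model is; the margin of this class is larger than half of its median shift (0.9 kcal/mol against 1.5 kcal/mol): in eight of ten counted steps the barrier shifts the same way, by +0.6 kcal/mol at one end and +1.9 kcal/mol at the other. With this step's own numbers the rule reads 7.2 kcal/mol plus 1.5 kcal/mol, or 8.7 kcal/mol; the calculation in the conductor-like model of acetonitrile gives 8.2 kcal/mol, and that leaves 0.5 kcal/mol, inside the margin; with nothing added the gap would be 1.0 kcal/mol.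

How often such an estimate holds was counted on some computed cases of the class; for further cases it may hold less often.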